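In `C=C/[CH:5]=[N+:9](\C)[CH2-:2].CO[CH:4]=[CH2:3]>>C=C[C@H:5]1[N:9](C)[CH2:2][C@H:4](OC)[CH2:3]1` the bonds to make are C5-C3 and C2-C4, and the bonds to take down by one order are the drawn double bonds C5-N9 and C3-C4. The step drawn here, read from left to right, is a 1,3-dipolar cycloaddition of an azomethine ylide to an alkene. The ylide is drawn as a chain of three atoms, C2, N9 and C5. N9 carries the formal positive charge and a methyl group. C2 is a methylene end with the formal negative charge, singly bonded to N9. C5 is double-bonded to N9 and carries one hydrogen and a vinyl group. The carbon-carbon double bond of that vinyl group is on no list of changes: it stands as drawn on both sides of the arrow. The alkene is methyl vinyl ether: C4 carries one hydrogen and the methoxy group, and C3 is the methylene end. The pairing is C5 with C3 and C2 with C4: the vinyl-bearing carbon of the ylide meets the methylene end of the alkene, and the methylene end of the ylide meets the methoxy-bearing carbon. C5-N9 drops to a single bond. C3-C4 drops to a single bond. N9-C2 is drawn as a single bond on both sides. The product is a neutral pyrrolidine, a five-membered ring of N9, C2, C4, C3 and C5, with the methyl group on N9, the methoxy group on C4 and the vinyl group on C5, and a configuration drawn at C4 and at C5. At the saddle point the reacting atoms form a ring of five atoms, and the transition state is exo. On geometries from B3LYP-D3(BJ)/def2-SVP throughout: electronic energies in the gas phase, with barriers from the separated molecules. This step's barrier reads 2.4 kcal/mol at B3LYP-D3(BJ)/def2-SVP and 4.2 kcal/mol at ωB97M-V/def2-TZVP, a move by +1.8 kcal/mol. That move has a median of +3.5 kcal/mol in its class (61 steps computed alike) and runs from +2.9 kcal/mol to +4.7 kcal/mol in eight of ten: this step lies under the lower end of that span. A next step of this class computed alike: its barrier at B3LYP-D3(BJ)/def2-SVP plus the class's median, give or take 1.2 kcal/mol, is what to expect at ωB97M-V/def2-TZVP: it held in eight of ten or more of these steps. For this step the sum did not come within the allowance: 5.9 kcal/mol, 1.7 kcal/mol from its barrier at ωB97M-V/def2-TZVP; taken as it is, the barrier at B3LYP-D3(BJ)/def2-SVP misses that at ωB97M-V/def2-TZVP by 1.8 kcal/mol; this step is one of the 61 steps counted.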